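`CCC(=O)[C@H:2]1[CH2:9][C:6](C(F)(F)F)=[N:4]1`

A: One group differs between the two reactants. The propanoyl group on C2 of `CCC(=O)[C@H:2]1[CH2:9][C:6](C(F)(F)F)=[N:4]1` is replaced by a 2-pyridyl group in `FC(F)(F)[C:6]1=[N:4][C@H:2](c2ccccn2)[CH2:9]1`.

B: What stays the same?

A: Both reactants are four-membered rings. The trifluoromethyl group stands on C6 in each, C9 is a methylene carbon, and C6 is double-bonded to N4.

B: And what happens to the ring?

A: It opens: `CCC(=O)[C@H:2]1[CH2:9][C:6](C(F)(F)F)=[N:4]1>>CCC(=O)/[CH:2]=[N:4]/[C:6](C(F)(F)F)=[CH2:9]` for the propanoyl member and `FC(F)(F)[C:6]1=[N:4][C@H:2](c2ccccn2)[CH2:9]1>>FC(F)(F)[C:6](/[N:4]=[CH:2]/c1ccccn1)=[CH2:9]` for the 2-pyridyl member. C9-C2 breaks. As drawn, C9-C6 rises to a double bond, N4-C2 rises to a double bond, and C6-N4 drops to a single bond.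

B: The varied group is attached directly to C2, then, an atom of the bond that breaks?

A: Yes. C2 is bonded to the carbonyl carbon in one member and to a pyridine ring carbon, next to the ring nitrogen, in the other.

B: Then the open questions. Does the swap on C2 touch the barrier? In which direction, and by how much? What charges sit on the two atoms of the breaking bond at the transition state? Where does each step end?

A: The barrier comes with a convention: unless something else is named, an energy here is an electronic energy at ωB97M-V/def2-TZVP on geometries from B3LYP-D3(BJ)/def2-SVP in the gas phase and a barrier is counted from the reactant at its lowest located minimum. For the swap on C2, the calculation finds that from the propanoyl member to the 2-pyridyl member the barrier in electronic energy above the reactant at its lowest located minimum at ωB97M-V/def2-TZVP//B3LYP-D3(BJ)/def2-SVP in the gas phase goes down by 3.6 kcal/mol, from 35.5 kcal/mol to 31.9 kcal/mol.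

B: Now each transition state. The varied group sits on C2. What charge does that atom carry?

A: The bond orders are of Wiberg's kind, in the IAO basis and the charges are IAO charges, at B3LYP-D3(BJ)/def2-SVP. In the computed structures, the charge on C2 at the transition state of the 2-pyridyl member, 0.04 e, is more positive than that at the transition state of the propanoyl member, -0.01 e.

B: C9 is the other atom of the breaking bond. What does it carry?

A: There, the charge on C9 at the transition state of the propanoyl member, -0.30 e, is more positive than that at the transition state of the 2-pyridyl member, -0.33 e.

B: Where on the path do the two saddle points stand?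

A: The transition state is central in both members. The propanoyl member's is s-trans, with the oxygen of its carbonyl group on the side of its bond to C2 away from the forming double bond N4-C2.

B: And where does each step end?

A: At the open-chain products, the reaction energy in electronic energy between the reactant and the product, each at its lowest located minimum at ωB97M-V/def2-TZVP//B3LYP-D3(BJ)/def2-SVP in the gas phase for the 2-pyridyl member, -6.3 kcal/mol, is lower than that for the propanoyl member, -4.0 kcal/mol.

B: What about the barriers from the geometry calculation itself?

A: There, the barrier in electronic energy above the reactant at its lowest located minimum at B3LYP-D3(BJ)/def2-SVP in the gas phase for the propanoyl member, 31.7 kcal/mol, is higher than that for the 2-pyridyl member, 27.6 kcal/mol.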